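As drawn, `CN(C)/[CH:4]=[CH:8]\[O:1][CH2:6]/[CH:5]=[CH:3]/C` is an allyl vinyl ether. O1 links the vinyl carbon C8 to the allylic methylene C6. A dimethylamino group sits on C4, the outer carbon of the vinyl part, and a methyl group sits on C3, the outer carbon of the allyl part. To reach `CN(C)[C@H:4]([C@H:3](C)[CH:5]=[CH2:6])[CH:8]=[O:1]`, C4-C3 forms and O1-C6 breaks. C8-O1 rises to a double bond, as does C6-C5, whereas C4-C8 drops to a single bond, as does C5-C3. At the transition state the reacting atoms form a ring of six atoms in a chair shape.

The forecaster mistakenly reasoned that the nitrogen lone pair should make C4 a nucleophilic terminus, whereas in an enamine that lone pair activates the far carbon, here C8. It reasoned, again mistakenly, that this same lone pair would stabilise positive charge developing at C8, a role that would fall to the adjacent O1, and it concluded that the barrier should lie below that of an unsubstituted allyl vinyl ether. The methyl group on C3 was expected to count for little in the barrier. For the overall energy, the forecaster argued that trading a carbon-oxygen single bond and a carbon-carbon double bond for a carbon-carbon single bond and a carbonyl group should release energy. It expected the release to be reduced by the lost conjugation of the nitrogen with its double bond and by the lost substitution of the allylic alkene.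

A convention is needed at this point: the level is ωB97M-V/def2-TZVP//B3LYP-D3(BJ)/def2-SVP in the gas phase and the energies are given in electronic energy, unless something else is named; a barrier is counted from the reactant at its lowest located minimum. For this saddle point the calculation gives a barrier in electronic energy above the reactant at its lowest located minimum at ωB97M-V/def2-TZVP//B3LYP-D3(BJ)/def2-SVP in the gas phase that comes to 29.4 kcal/mol. The blind forecast of 24.0 kcal/mol for the barrier in electronic energy above the reactant at its lowest located minimum at ωB97M-V/def2-TZVP//B3LYP-D3(BJ)/def2-SVP in the gas phase came out 5.4 kcal/mol too low. Across the step there is a -15.1 kcal/mol reaction energy in electronic energy between the separate, relaxed molecules of the two sides at ωB97M-V/def2-TZVP//B3LYP-D3(BJ)/def2-SVP in the gas phase. On the energy balance of the two sides, the blind forecast of -17.0 kcal/mol for the reaction energy in electronic energy between the separate, relaxed molecules of the two sides at ωB97M-V/def2-TZVP//B3LYP-D3(BJ)/def2-SVP in the gas phase came out 1.9 kcal/mol too low, which counts as a hit.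

The same saddle point can be quoted in other kinds of energy. Adding the vibrational ground level yields a barrier in electronic energy with zero-point energy above the reactant at its lowest located minimum at ωB97M-V/def2-TZVP//B3LYP-D3(BJ)/def2-SVP in the gas phase that comes to 28.0 kcal/mol. The enthalpy of activation is the difference in enthalpy between the transition state and the reactant, that is, the electronic energy difference with zero-point and thermal corrections added. Here it appears as a barrier in enthalpy above the reactant at its lowest located minimum at ωB97M-V/def2-TZVP//B3LYP-D3(BJ)/def2-SVP in the gas phase that comes to 27.6 kcal/mol. Next comes a barrier in free energy (harmonic, 1 atm) above the reactant at its lowest located minimum at ωB97M-V/def2-TZVP//B3LYP-D3(BJ)/def2-SVP in the gas phase that comes to 29.5 kcal/mol. With the other treatment of the low modes one obtains a barrier in free energy (low modes after Grimme, 1 atm) above the reactant at its lowest located minimum at ωB97M-V/def2-TZVP//B3LYP-D3(BJ)/def2-SVP in the gas phase that comes to 28.9 kcal/mol, and at the other standard state a barrier in free energy (low modes after Grimme, 1 M) above the reactant at its lowest located minimum at ωB97M-V/def2-TZVP//B3LYP-D3(BJ)/def2-SVP in the gas phase that comes to 28.9 kcal/mol.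

The level of theory can be varied on fixed geometries: with the saddle point and the minima on both sides kept as optimised at B3LYP-D3(BJ)/def2-SVP, the barrier in electronic energy above the reactant at its lowest located minimum in the gas phase comes to 19.8 kcal/mol at B3LYP-D3(BJ)/def2-SVP, 24.6 kcal/mol at B3LYP/6-31G(d), 28.9 kcal/mol at M06-2X/6-311+G(d,p), 23.4 kcal/mol at PBE0-D3(BJ)/def2-TZVP and 29.4 kcal/mol at ωB97M-V/def2-TZVP. Against the geometry's own level, going from B3LYP-D3(BJ)/def2-SVP to M06-2X/6-311+G(d,p)//B3LYP-D3(BJ)/def2-SVP, in electronic energy in the gas phase, raises the barrier, counted from the reactant at its lowest located minimum, by 9.1 kcal/mol. In the same comparison, going from B3LYP-D3(BJ)/def2-SVP to PBE0-D3(BJ)/def2-TZVP//B3LYP-D3(BJ)/def2-SVP, in electronic energy in the gas phase, raises the barrier, counted from the reactant at its lowest located minimum, by 3.6 kcal/mol.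

The continuum media come last. For acetonitrile, going from the gas phase to the SMD (solvation model based on density) continuum model of acetonitrile at B3LYP-D3(BJ)/def2-SVP, in electronic energy, lowers the barrier, counted from the reactant at its lowest located minimum, by 1.1 kcal/mol. For toluene, going from the gas phase to the SMD (solvation model based on density) continuum model of toluene at B3LYP-D3(BJ)/def2-SVP, in electronic energy, moves the barrier, counted from the reactant at its lowest located minimum, by 0.3 kcal/mol, which counts as about the same.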